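The question is how high the barrier of the step `O(CCO[c:8]1c(cc[cH:9][cH:2]1)[C@H]1N(C(C(O)=C1C(=O)C(C)(C)C)=O)c1ccc(cc1)-c1ccsc1)C.F[C:1](F)F>>c1c(ccc(c1)N1C(=O)C(O)=C(C(=O)C(C)(C)C)[C@H]1C1[C:8](OCCOC)[C@@H:2]([CH:9]=CC=1)[C:1](F)(F)F)-c1cscc1` is and how long C2-C1 is at the transition state. The forecaster could see the structures and the bonds that change; it saw no computed number. What happens here is an attack of a small carbon radical at a carbon of a six-membered aromatic ring. In the drawing, C8 bears the ether oxygen of the methoxyethoxy chain, and C2 and C9 are ring carbons that bear hydrogen. C2-C1 forms, while C8-C2 and C2-C9 each drop to a single bond. In the product C2 bears hydrogen and the trifluoromethyl group, and the unpaired electron is drawn on C8.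

The forecaster judged the trifluoromethyl radical strongly electrophilic and reactive. It reasoned that the alkoxy group would donate into the ring and that its oxygen lone pair would stabilize the spin on C8. The forecaster expected polar charge transfer from the ring to the radical to lower the barrier. The forecaster expected little penalty from the lactam substituent, not adjacent to C2. The forecaster argued that weak dispersion and polar attraction between the radical and the large substrate would pull the saddle point down. It expected the loss of ring conjugation to begin before the new bond paid back much, which would leave a positive barrier. It expected an exothermic addition to have an early transition state, with the forming C2-C1 bond remaining long.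

OrbMol v2 (a neural network potential) provided the structures and energies. Gas-phase electronic energy is meant, measured from the separated molecules. The step comes with a -22.7 kcal/mol reaction energy between the separate, relaxed molecules of both sides. For the addition itself the computation returns a barrier of 2.2 kcal/mol. The blind forecast of 3.0 kcal/mol for the barrier turned out 0.8 kcal/mol too high. The path was followed from one starting conformer.

Two ring bonds frame the attacked carbon, with C8-C2 at 1.39 Å at the reactant end of the path and C2-C9 at 1.39 Å at the reactant end. Their counterparts are C8-C2 at 1.51 Å at the path's end and C2-C9 at 1.50 Å at the path's end, and the new bond measures C2-C1 at 1.54 Å at the end of the path. Between these stand C8-C2 at 1.42 Å in the transition state and C2-C9 at 1.42 Å in the transition state. The forming bond shows a C2-C1 separation of 2.17 Å at the saddle. The guess of 2.30 Å for C2-C1 ended up 0.13 Å too long. The potential aims to copy ωB97M-V in def2-TZVPD. A correction fitted to DFT on similar steps raised the energy of the separated reactants by four tenths of a kcal/mol.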